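Student: When somebody quotes the barrier of this cycloaddition, which number do they mean?

Tutor: Let us begin with the bonds. Between the diene `[CH2:6]=[CH:8][C:4](=[CH2:3])Br` and the alkene `CO/[CH:2]=[CH:7]/C#N`, C6-C2 forms and C3-C7 forms. Inside the diene, C6-C8 drops to a single bond, C4-C3 drops to a single bond, and C8-C4 rises to a double bond. In the alkene, C2-C7 drops to a single bond. With labels the whole step is `Br[C:4]([CH:8]=[CH2:6])=[CH2:3].CO/[CH:2]=[CH:7]/C#N>>CO[C@@H:2]1[CH2:6][CH:8]=[C:4](Br)[CH2:3][C@H:7]1C#N`. The bromine stays on C4, the methoxy group on C2 and the cyano group on C7, and the product `CO[C@@H]1CC=C(Br)C[C@H]1C#N` is a ring of six carbon atoms. At the transition state the reacting atoms form a ring of six atoms, and its shape is exo.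

That much the structures tell us. Two things stay open. How high is the saddle point above the two molecules? And does the answer stay put when the same geometries are handed to another method, or placed in a model of a solvent?

Before any energy we need a convention: unless something else is named, an energy here is an electronic energy at ωB97M-V/def2-TZVP on geometries from B3LYP-D3(BJ)/def2-SVP in the gas phase, and a barrier is counted from the separated molecules. Under that convention the step has a barrier in electronic energy above the separated molecules at ωB97M-V/def2-TZVP//B3LYP-D3(BJ)/def2-SVP in the gas phase that comes to 25.2 kcal/mol.

Now keep every geometry and change only the method. Side by side, with the saddle point and the minima on both sides kept as optimised at B3LYP-D3(BJ)/def2-SVP, the barrier in electronic energy above the separated molecules in the gas phase comes to 18.8 kcal/mol at B3LYP-D3(BJ)/def2-SVP, 24.4 kcal/mol at M06-2X/def2-TZVP, 22.5 kcal/mol at ωB97X-D/def2-SVP and 25.2 kcal/mol at ωB97M-V/def2-TZVP. These are four answers for one saddle point, and each belongs to its own method. Take the shifts one at a time. In the calculation, set against B3LYP-D3(BJ)/def2-SVP, M06-2X/def2-TZVP//B3LYP-D3(BJ)/def2-SVP raises the barrier, counted from the separated molecules, by 5.6 kcal/mol, both in electronic energy in the gas phase. Likewise, set against B3LYP-D3(BJ)/def2-SVP, ωB97X-D/def2-SVP//B3LYP-D3(BJ)/def2-SVP raises the barrier, counted from the separated molecules, by 3.7 kcal/mol, both in electronic energy in the gas phase.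

Next comes the medium, starting with toluene. With one continuum model, going from the gas phase to a conductor-like polarizable continuum model of toluene at B3LYP-D3(BJ)/def2-SVP, in electronic energy, moves the barrier, counted from the separated molecules, by 0.9 kcal/mol, which counts as about the same. With the other, going from the gas phase to the SMD (solvation model based on density) continuum model of toluene at B3LYP-D3(BJ)/def2-SVP, in electronic energy, moves the barrier, counted from the separated molecules, by 0.8 kcal/mol, which counts as about the same. Then acetonitrile: going from the gas phase to the SMD (solvation model based on density) continuum model of acetonitrile at B3LYP-D3(BJ)/def2-SVP, in electronic energy, moves the barrier, counted from the separated molecules, by 0.9 kcal/mol, which counts as about the same. Finally, going from the gas phase to a conductor-like polarizable continuum model of acetonitrile at B3LYP-D3(BJ)/def2-SVP, in electronic energy, raises the barrier, counted from the separated molecules, by 1.7 kcal/mol.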